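Take what is drawn. In `O=C1CC[N+:3](=[CH2:2])[N-:4]1`, C2 is a methylene end double-bonded to the positively charged N3, and next to N3 stands N4, with a formal negative charge, bonded to the carbonyl carbon. The ring as drawn holds five atoms. In `O=[N+]([O-])[CH:8]=[CH2:1]` the nitro group sits on C8, and C1 is the methylene end of the double bond.

What has to change? Two new bonds must close a second ring, and the ends can pair in two ways. One way forms C2-C8 and N4-C1, as in `O=C1CC[N+:3](=[CH2:2])[N-:4]1.O=[N+]([O-])[CH:8]=[CH2:1]>>O=C1CC[N:3]2[CH2:2][C@@H:8]([N+](=O)[O-])[CH2:1][N:4]12`. The other forms C2-C1 and N4-C8, as in `O=C1CC[N+:3](=[CH2:2])[N-:4]1.O=[N+]([O-])[CH:8]=[CH2:1]>>O=C1CC[N:3]2[CH2:2][CH2:1][C@@H:8]([N+](=O)[O-])[N:4]12`. On either way C2-N3 drops to a single bond and C8-C1 drops to a single bond. The first way goes by the name substituted carbon at carbon, the second by substituted carbon at nitrogen. Each comes in an endo and an exo form, which gives four paths from the same two molecules.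

Which pairing would a reader pick from the drawing alone? The forecaster reasoned that the nitro group would leave C1 as the electrophilic site. It reasoned that the nucleophilic N4 would bond to C1 and that C8 would bond to the electrophilic C2. The forecaster expected that both paths with the substituted carbon at carbon would lie below the two at nitrogen. Endo should edge out exo in the carbon pair, because the nitro group would gain a little stabilization over the dipole. In the nitrogen pair the forecaster expected that the nitro oxygens would repel the carbonyl oxygen on the endo path. The forecaster expected that exo would be the lower of that pair and that endo at nitrogen would have the highest barrier of all.

Unless something else is named, an energy here is an electronic energy at ωB97M-V/def2-TZVP on geometries from B3LYP-D3(BJ)/def2-SVP in the gas phase and a barrier is counted from the separated molecules. On the sequence of the four barriers, the blind forecast that the barriers would rise in the order the endo substituted carbon at carbon path, the exo substituted carbon at carbon path, the exo substituted carbon at nitrogen path and the endo substituted carbon at nitrogen path does not hold: in rising order of the barrier in electronic energy above the separated molecules at ωB97M-V/def2-TZVP//B3LYP-D3(BJ)/def2-SVP in the gas phase: the endo substituted carbon at carbon path, 0.6 kcal/mol; the exo substituted carbon at carbon path, 3.6 kcal/mol, and the endo substituted carbon at nitrogen path, 3.8 kcal/mol, about the same; the exo substituted carbon at nitrogen path, 5.6 kcal/mol.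

Set the two paths with the substituted carbon at carbon side by side: the endo substituted carbon at carbon path is favoured over the exo substituted carbon at carbon path, of the paths computed. The barrier in electronic energy above the separated molecules at ωB97M-V/def2-TZVP//B3LYP-D3(BJ)/def2-SVP in the gas phase of the endo substituted carbon at carbon path lies 3.0 kcal/mol below that of the exo substituted carbon at carbon path. Across all four paths the calculation comes to a range of 5.0 kcal/mol between the lowest and the highest value of the barrier in electronic energy above the separated molecules at ωB97M-V/def2-TZVP//B3LYP-D3(BJ)/def2-SVP in the gas phase in the series. What does the level used for the geometries give for the same two paths? It comes to a barrier on the endo substituted carbon at carbon path of -4.1 kcal/mol in electronic energy above the separated molecules at B3LYP-D3(BJ)/def2-SVP in the gas phase. The exo counterpart comes to a barrier on the exo substituted carbon at carbon path of -0.9 kcal/mol in electronic energy above the separated molecules at B3LYP-D3(BJ)/def2-SVP in the gas phase.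

What do the forming bonds look like at each saddle point? One convention is needed: the bond orders are of Wiberg's kind, in the IAO basis, at B3LYP-D3(BJ)/def2-SVP. The calculation finds lengths of 2.47 Å for C2-C8 and 1.89 Å for N4-C1 at the transition state of the endo substituted carbon at carbon path, and N4-C1 is further along than C2-C8 at the transition state of the endo substituted carbon at carbon path. The two forming bonds have made 36% of their change in bond order on average at the transition state of the endo substituted carbon at carbon path. The exo counterpart comes to lengths of 2.35 Å for C2-C8 and 1.99 Å for N4-C1 at the transition state of the exo substituted carbon at carbon path, and the two forming bonds have made 37% of their change in bond order on average.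

The other pairing brings lengths of 2.09 Å for C2-C1 and 2.33 Å for N4-C8 at the transition state of the exo substituted carbon at nitrogen path. C2-C1 is further along than N4-C8 at the transition state of the exo substituted carbon at nitrogen path, and the two forming bonds have made 33% of their change in bond order on average at the transition state of the exo substituted carbon at nitrogen path. The endo counterpart has lengths of 2.03 Å for C2-C1 and 2.47 Å for N4-C8 at the transition state of the endo substituted carbon at nitrogen path. At the transition state of the endo substituted carbon at nitrogen path, N4-C8 is less advanced than C2-C1, and the two forming bonds have made 32% of their change in bond order on average at the transition state of the endo substituted carbon at nitrogen path.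

How even is the making of the two bonds across the four? In rising order of the synchronicity at the transition state: the endo substituted carbon at nitrogen path, 0.55; the endo substituted carbon at carbon path, 0.61; the exo substituted carbon at nitrogen path, 0.70; the exo substituted carbon at carbon path, 0.80. And where on the path do these saddle points lie? The transition state is early in all four paths.

Then the products: in rising order of the reaction energy in electronic energy between the separate, relaxed molecules of the two sides at ωB97M-V/def2-TZVP//B3LYP-D3(BJ)/def2-SVP in the gas phase: the endo substituted carbon at nitrogen path, -48.7 kcal/mol, and the exo substituted carbon at nitrogen path, -48.7 kcal/mol, about the same; the exo substituted carbon at carbon path, -46.4 kcal/mol, and the endo substituted carbon at carbon path, -45.7 kcal/mol, about the same. Does the reaction energy go along with the barrier here?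

Among the four paths, in every pair that differs in both, the lower barrier in electronic energy above the separated molecules at ωB97M-V/def2-TZVP//B3LYP-D3(BJ)/def2-SVP in the gas phase goes with the higher reaction energy between the separate, relaxed molecules of the two sides; in two further pairs the barrier differs though the reaction energy does not.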